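What could the forecaster see, and what not? It saw the two structures, the bonds that change, the level and the medium; it saw no number of the calculation. The step as drawn is `[Cl:4][C:5][Cl:2].COC(=O)C[C:3]#[C:6]C(F)(F)F>>COC(=O)C[C:3]1=[C:6](C(F)(F)F)[C@@:5]1([Cl:4])[Cl:2]`. The step drawn here, read from left to right, is an addition of a singlet carbene to an alkyne (a cyclopropene forms). Partner A is `[Cl:4][C:5][Cl:2]`, which bears Cl2, Cl4 and C5, and partner B is `COC(=O)C[C:3]#[C:6]C(F)(F)F`, which bears C3 and C6.

What can be read off the drawing? C5 carries Cl4 and Cl2 and no other substituent. In partner B, C3 bears a methylene group that leads on to the ester group, and C6 bears the trifluoromethyl group. C3 and C6 share a triple bond on the left of the arrow and a double bond on the right. The two new bonds, C5-C3 and C5-C6, both end on C5. The product holds a three-membered ring.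

From these structures one would expect C5 to act as a strong electrophile through its empty orbital. The forecaster reasoned that the trifluoromethyl group on C6 would withdraw density from the triple bond and make partner B a poorer match for such a carbon. It expected that loss to raise the barrier. The forecaster took the methylene group on C3 to act as a weak donor and shift density toward C3, but that direction is probably mistaken, as such a donor usually shifts the π density toward the far carbon, C6. The forecaster concluded that C5 would lean toward C3, and it expected C5-C3 to be clearly shorter than C5-C6 at the transition state. Both forming bonds should stay long at that point. The forecaster expected the addition to release energy and to pass an early transition state with little ring closure.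

What has to be known first is the energy balance, and then the height of the climb. The level is ωB97M-V/def2-TZVP//B3LYP-D3(BJ)/def2-SVP in the gas phase and the energies are given in electronic energy, unless something else is named; a barrier is counted from the complex of the two partners. Across the whole step the calculation gives a reaction energy of -61.9 kcal/mol in electronic energy between the minima at the two ends of the path at ωB97M-V/def2-TZVP//B3LYP-D3(BJ)/def2-SVP in the gas phase. The way there costs a barrier of 8.5 kcal/mol in electronic energy above the complex of the two partners at ωB97M-V/def2-TZVP//B3LYP-D3(BJ)/def2-SVP in the gas phase. The blind forecast of 14.0 kcal/mol for the barrier in electronic energy above the complex of the two partners at ωB97M-V/def2-TZVP//B3LYP-D3(BJ)/def2-SVP in the gas phase lies 5.5 kcal/mol over the calculated value.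

Does a saddle point link the two ends, and how many stages does the path have? The saddle point has a single imaginary frequency of 314i cm-1. Along the path the bonds change in one stage.

Now the distances, one at a time. The optimised structure has a C5-C3 distance of 2.11 Å at the transition state. The forecast of 2.20 Å for C5-C3 is 0.09 Å longer than the calculated value and counts as a hit. The same geometry has a C5-C6 distance of 2.62 Å. The forecast of 2.55 Å for C5-C6 is 0.07 Å shorter than the calculated value and counts as a hit. C5-C6 at the transition state, 2.62 Å, is longer than C5-C3, 2.11 Å. How much of the way do these distances still have to go? The product end has a C5-C3 distance of 1.47 Å at the product end of the path and a C5-C6 distance of 1.46 Å. And what does the imaginary mode stretch? Of the stretching of the two forming bonds in the imaginary mode, C5-C3 makes up 80%.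

What measure of bonding can stand beside a distance? By bond order is meant the Wiberg bond order in the IAO basis, by charge the IAO charge, at B3LYP-D3(BJ)/def2-SVP. Which way does charge go? For the frontier orbitals, the gap from the HOMO of partner B to the LUMO of partner A at B3LYP-D3(BJ)/def2-SVP, 4.5 eV, is smaller than the gap from the HOMO of partner A to the LUMO of partner B at B3LYP-D3(BJ)/def2-SVP, 6.7 eV. Of the charge itself, partner B has given up 0.07 e of charge at the transition state, and partner A has taken up 0.07 e of charge at the transition state.

What has happened to the bonds already present? The calculation shows C3-C6 with a bond order of 2.48 at the transition state, next to Cl4-C5 with a bond order of 1.23 and C5-Cl2 with a bond order of 1.22. And the forming bonds? The saddle point has C5-C3 with a bond order of 0.30 and C5-C6 with a bond order of 0.25. How far is that along the way to the product? C5-C3 stands at 29% of its change in bond order, and C5-C6 stands at 23% of its change in bond order. On average the two forming bonds stand at 26% of their change in bond order, with a synchronicity of 0.88 at the transition state. On the position of the saddle point along the path, the blind forecast that the transition state would be early holds: the saddle point is early.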